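`C[C@@:3]1(CC#N)[CH2:8][O:2][C:6]1=O>>C[C:3](CC#N)=[CH2:8].O=[C:6]=[O:2]`

`C[C@@:3]1(C2OCCO2)[CH2:8][O:2][C:6]1=O>>C[C:3](C1OCCO1)=[CH2:8].O=[C:6]=[O:2]`

The two reactions drawn here belong to one class: read from left to right, each is a loss of carbon dioxide from a beta-lactone ([2+2] cycloreversion to an alkene).

Single change between the two structures: the cyanomethyl member carries a cyanomethyl group on C3, and the 1,3-dioxolan-2-yl member carries a 1,3-dioxolan-2-yl group in that spot. The rest of the two drawings is the same. Each reactant is a beta-lactone: a four-membered ring of three carbons and one oxygen. Going round the ring, C3 is bonded to C8, C8 to O2, O2 to C6, and C6 back to C3. C6 holds the carbonyl oxygen; C3 also bears a methyl group. Two bonds break in both reactions, C3-C6 and C8-O2, and no bond forms between atoms that start unbonded. C3-C8 rises to a double bond, and O2-C6 rises to a double bond. The varied group sits directly on C3, an atom at one end of the breaking C3-C6 bond. In the cyanomethyl group, a methylene carries the cyano group. The 1,3-dioxolan-2-yl group is a five-membered ring with two oxygens, attached through the carbon between them. The products are carbon dioxide, built from C6, O2 and the carbonyl oxygen, and an alkene with C8 as its terminal methylene and C3 still bearing the methyl and the varied group.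

Both members' barriers are counted from the reactant at its lowest located minimum; the geometries come from B3LYP-D3(BJ)/def2-SVP for both levels; all barriers here are electronic energies in the gas phase; no lower barrier is named where the two lie within 1.0 kcal/mol.

The cyanomethyl member comes to a barrier of 40.3 kcal/mol at B3LYP-D3(BJ)/def2-SVP, the 1,3-dioxolan-2-yl member to one of 41.8 kcal/mol; between the two lies a gap of 1.5 kcal/mol, the cyanomethyl member being the lower.

At B3LYP-D3(BJ)/def2-TZVP the calculation gives 37.8 kcal/mol for the cyanomethyl member and 38.4 kcal/mol for the 1,3-dioxolan-2-yl member: the two lie 0.6 kcal/mol apart, too close to call.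

The barriers move by -2.5 kcal/mol for the cyanomethyl member and by -3.4 kcal/mol for the 1,3-dioxolan-2-yl member between B3LYP-D3(BJ)/def2-SVP and B3LYP-D3(BJ)/def2-TZVP: the gap (the 1,3-dioxolan-2-yl member's barrier less the cyanomethyl member's) goes from +1.5 kcal/mol to +0.6 kcal/mol and so moves by 0.9 kcal/mol.

For the 196 pairs counted in this class, which 106 reactions make up, a barrier's move has a median size of 3.4 kcal/mol, a gap's move one of 0.5 kcal/mol, and eight of ten gaps move by no more than 1.0 kcal/mol; where the gap is called at B3LYP-D3(BJ)/def2-SVP, in 151 pairs, the order holds at B3LYP-D3(BJ)/def2-TZVP in 140, turns in none and is too close to call in 11; the count holds this pair too.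

Where a further pair of the class comes in, the gap at B3LYP-D3(BJ)/def2-SVP carries over to B3LYP-D3(BJ)/def2-TZVP as it is, within 1.0 kcal/mol in eight cases of ten; a barrier by itself moves by 3.4 kcal/mol in the median, at least twice as far as a gap (0.5 kcal/mol); how true either level is lies outside these numbers.

Worked on this pair: a move of 0.9 kcal/mol, within the 1.0 kcal/mol that eight of ten keep; and the order that is called at B3LYP-D3(BJ)/def2-SVP cannot be called at B3LYP-D3(BJ)/def2-TZVP.

How often such an estimate holds was counted on some computed cases of the class; for further cases it may hold less often.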